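`C[C@@:6]1(C(F)F)[CH:9]=[CH:4][O:7]1>>C/[C:6](C(F)F)=[CH:9]/[CH:4]=[O:7]`

`C[C@@:6]1(c2ccccn2)[CH:9]=[CH:4][O:7]1>>C/[C:6](c1ccccn1)=[CH:9]/[CH:4]=[O:7]`

The two reactions drawn here belong to one class: read from left to right, each is a four-electron ring opening of a 2H-oxete.

The single change between the two structures is the group on C6, an atom at one end of the bond that breaks. The difluoromethyl member carries there a difluoromethyl group, a carbon bearing two fluorine atoms and one hydrogen. The 2-pyridyl member carries a 2-pyridyl group, a six-membered aromatic ring bonded through the carbon next to its nitrogen. Each reactant is a four-membered ring holding one oxygen atom and one carbon-carbon double bond. Around the ring the atoms run C6, C9, C4, O7, and O7 is bonded back to C6. C9 and C4 share the ring double bond, while C6 is the saturated ring carbon and bears a methyl group beside the varied group. In both reactions one bond breaks, O7-C6, and the ring opens; no bond forms between atoms that were unbonded. In the same step, C4-C9 drops to a single bond, C9-C6 rises to a double bond, and O7-C4 rises to a double bond. Each product is an open-chain aldehyde: O7 is the carbonyl oxygen on C4, and C4 is attached to C9, which is double-bonded to C6.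

Either member's barrier starts from the reactant at its lowest located minimum; electronic energy and the level B3LYP-D3(BJ)/def2-SVP apply to every barrier here; each structure is the one optimised in the gas phase, with the solvent model added by a single-point calculation; which barrier is the lower is said only for gaps over 1.0 kcal/mol.

In the gas phase the calculation gives 24.8 kcal/mol for the difluoromethyl member and 21.9 kcal/mol for the 2-pyridyl member: the two lie 2.9 kcal/mol apart, and the 2-pyridyl member has the lower barrier.

In a conductor-like polarizable continuum model of toluene, the difluoromethyl member has a barrier of 24.0 kcal/mol and the 2-pyridyl member one of 20.7 kcal/mol: the 2-pyridyl member has the lower barrier, by 3.3 kcal/mol.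

From the gas phase to the conductor-like model of toluene the difluoromethyl member's barrier moves by -0.8 kcal/mol and the 2-pyridyl member's by -1.2 kcal/mol; taken as the 2-pyridyl member's barrier less the difluoromethyl member's, the gap is -2.9 kcal/mol in the gas phase and -3.3 kcal/mol in the conductor-like model of toluene, a move of 0.4 kcal/mol.

Over 368 counted pairs, made of 264 reactions of this class, a gap moves by 0.2 kcal/mol in the median where a barrier moves by 1.0 kcal/mol (sizes alone), and by 0.5 kcal/mol or less in eight pairs of ten; the order that is called in the gas phase, in 296 pairs, stands in the conductor-like model of toluene in 289, is turned round in none and is too close to call in 7; the count takes in this pair too.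

When a further pair of the class is taken up, take the gap in the gas phase as the estimate of the gap in the conductor-like model of toluene, usually to within 0.5 kcal/mol; against a gap's 0.2 kcal/mol, a barrier's own median move is 1.0 kcal/mol: twice as much or more; none of these numbers says how accurate the continuum model is.

The gap of this pair moves by 0.4 kcal/mol, which lies within the 0.5 kcal/mol that covers eight cases of ten; the order of the two holds, with the 2-pyridyl member the lower in the gas phase as in the conductor-like model of toluene.

How often such an estimate holds was counted on some computed cases of the class; for further cases it may hold less often.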